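Student: How close can somebody come to this transition state from the drawings alone, and how far off does each guess land?

Let us begin with what the forecaster could see. It had the two drawn molecules, the product, the bonds that change, and the method by which the answer would be judged. It had no energy, no length and no bond order from the calculation. To name the molecules: partner A is `CO[C:9]1=[CH:8][CH:6]=[CH:5]C1`, which bears C5, C6, C8 and C9, and partner B is `[CH2:3]=[C:2](F)C=O`, which bears C2 and C3. The full reaction is `CO[C:9]1=[CH:8][CH:6]=[CH:5]C1.O=C[C:2](F)=[CH2:3]>>CO[C@@:9]12C[C@@H:5]([CH:6]=[CH:8]1)[CH2:3][C@:2]2(F)C=O`. In the drawing the methoxy group sits on C9, at one end of the four-carbon chain C9, C8, C6, C5 inside a five-membered ring. On the other molecule the fluorine and the aldehyde group both sit on C2, and C3 is a plain methylene end. The bonds C9-C2 and C5-C3 form, and the product is a bridged bicycle.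

Now the reasoning. The forecaster reasoned that the methoxy group on C9 would push the strongest donor character of the chain to its other end, C5. It thought that C3 should be the best acceptor site of the alkene, since the aldehyde and the fluorine are both on C2. The forecaster concluded that C5 and C3 would be the best-matched pair, so C5-C3 should be the shorter of the two forming bonds at the saddle point. It expected C9-C2, which joins two substituted carbons, to be stretched out by comparison. For the barrier, the forecaster argued that a cyclic diene should react easily, since its ends were thought to be fixed already in the reactive arrangement. It reasoned that the methoxy group and the conjugated aldehyde would help further, and that the fluorine would take back part of that help. With neither bond expected to be complete at the saddle point, the forecaster judged that the transition state would come early.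

Then the calculation, beginning with geometry. The reacting atoms close a ring of six atoms in an exo arrangement, with the aldehyde carbonyl group s-cis to the C2-C3 double bond. The optimised saddle point has C9-C2 at 2.76 Å at the transition state. For this bond, the forecast of 2.68 Å for C9-C2 is 0.08 Å shorter than the calculated value and counts as a hit. The other contact is found as C5-C3 at 2.00 Å. The forecast of 2.12 Å for C5-C3 is 0.12 Å longer than the calculated value and counts as a hit.

Next comes how much bonding these distances carry. A word on terms: by bond order is meant the Wiberg bond order in the IAO basis, by charge the IAO charge, at B3LYP-D3(BJ)/def2-SVP. By that count, C9-C2 has made 13% of its change in bond order at the transition state, and C5-C3 has made 50% of its change in bond order. Over both, the two forming bonds have made 32% of their change in bond order on average. On where the saddle point lies along the path, the blind forecast that the transition state would be early holds: the saddle point is early.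

Finally the height of the climb. As a convention, the level is ωB97M-V/def2-TZVP//B3LYP-D3(BJ)/def2-SVP in the gas phase and the energies are given in electronic energy, unless something else is named; a barrier is counted from the separated molecules. The geometry method itself gives a barrier of 3.0 kcal/mol in electronic energy above the separated molecules at B3LYP-D3(BJ)/def2-SVP in the gas phase. The refined energy comes out as a barrier of 11.0 kcal/mol in electronic energy above the separated molecules at ωB97M-V/def2-TZVP//B3LYP-D3(BJ)/def2-SVP in the gas phase. Against that value, the blind forecast of 13.0 kcal/mol for the barrier in electronic energy above the separated molecules at ωB97M-V/def2-TZVP//B3LYP-D3(BJ)/def2-SVP in the gas phase lies 2.0 kcal/mol over the calculated value and counts as a hit.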